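`CC[C:3]#[N+:8][O-:1].CO/[CH:9]=[CH:2]/C=O`

Two bonds have to be made: C3-C2 forms and O1-C9 forms, and none is broken outright. The partners are `CC[C:3]#[N+:8][O-:1]`, in which O1, N8 and C3 stand in a row, and `CO/[CH:9]=[CH:2]/C=O`, in which C2 carries the aldehyde group and C9 the methoxy group. In the drawn structures C3-N8 drops to a double bond and C2-C9 drops to a single bond. The product `CC[C:3]1=[N:8][O:1][C@H:9](OC)[C@H:2]1C=O` holds a ring of five atoms. At the saddle point the reacting atoms form a ring of five atoms as well, and the aldehyde's carbonyl group lies s-trans to the reacting C2-C9 double bond. How high is this one saddle point, and in which kind of energy, and counted from where?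

For what comes next, energies are given in electronic energy at ωB97M-V/def2-TZVP//B3LYP-D3(BJ)/def2-SVP in the gas phase, unless something else is named, and a barrier is counted from the separated molecules. On this convention the calculation finds a barrier of 10.3 kcal/mol in electronic energy above the separated molecules at ωB97M-V/def2-TZVP//B3LYP-D3(BJ)/def2-SVP in the gas phase.

The kind of energy is varied next, with the zero kept. With the vibrational ground level included, the same saddle point has a barrier of 10.7 kcal/mol in electronic energy with zero-point energy above the separated molecules at ωB97M-V/def2-TZVP//B3LYP-D3(BJ)/def2-SVP in the gas phase. The thermal terms then lead to a barrier of 10.3 kcal/mol in enthalpy above the separated molecules at ωB97M-V/def2-TZVP//B3LYP-D3(BJ)/def2-SVP in the gas phase. What does the free energy do to the count? According to the frequencies, going from electronic energy to free energy (harmonic, 1 atm) at B3LYP-D3(BJ)/def2-SVP in the gas phase raises the barrier, counted from the separated molecules, by 13.0 kcal/mol. The resulting value is a barrier of 23.3 kcal/mol in free energy (harmonic, 1 atm) above the separated molecules at ωB97M-V/def2-TZVP//B3LYP-D3(BJ)/def2-SVP in the gas phase. With the low modes treated separately, the computed value is a barrier of 23.9 kcal/mol in free energy (low modes after Grimme, 1 atm) above the separated molecules at ωB97M-V/def2-TZVP//B3LYP-D3(BJ)/def2-SVP in the gas phase. The standard state of a free energy for dissolved species is a fixed reference concentration of each species, in place of the fixed reference pressure used for a gas. At that concentration the harmonic treatment yields a barrier of 21.4 kcal/mol in free energy (harmonic, 1 M) above the separated molecules at ωB97M-V/def2-TZVP//B3LYP-D3(BJ)/def2-SVP in the gas phase, and the other treatment a barrier of 22.0 kcal/mol in free energy (low modes after Grimme, 1 M) above the separated molecules at ωB97M-V/def2-TZVP//B3LYP-D3(BJ)/def2-SVP in the gas phase.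

The starting point of the count remains. The two partners form a complex on the way to the saddle point, and this minimum is a zero of its own. From there the optimised structures give a barrier of 17.4 kcal/mol in electronic energy above the complex of the two partners at ωB97M-V/def2-TZVP//B3LYP-D3(BJ)/def2-SVP in the gas phase. The free energy from the same zero is a barrier of 19.5 kcal/mol in free energy (harmonic, 1 M) above the complex of the two partners at ωB97M-V/def2-TZVP//B3LYP-D3(BJ)/def2-SVP in the gas phase. How far apart do the two zeros lie at the level of the geometries? There, counted from the complex of the two partners the barrier in electronic energy at B3LYP-D3(BJ)/def2-SVP in the gas phase is 9.2 kcal/mol higher than counted from the separated molecules. One caution: in a basis of this size each partner borrows the other's basis functions once the two are close, which lowers the complex and the transition state by a few kcal/mol against the separated molecules (basis-set superposition).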